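`CC(=O)N(C)[CH2:1][CH2:6][Se@@:8](C)=[O:3]`

The bonds to be made and broken, H1-O3, H1-C1 and C6-Se8, stand in the reaction as drawn: `CC(=O)N(C)[CH2:1][CH2:6][Se@@:8](C)=[O:3]>>CC(=O)N(C)[CH:1]=[CH2:6].C[Se:8][OH:3]`. As drawn, from left to right, this step is a selenoxide syn elimination.

The left side holds a single molecule, an acetamide whose nitrogen carries a methyl group and a two-carbon chain. C1 is the chain carbon on nitrogen and bears H1; C6 is the other chain carbon and is bonded to Se8. Se8 carries a methyl group and a double bond to O3, and the drawing marks it as a stereocentre. The right side holds two molecules. One is an acetamide whose nitrogen carries a methyl group and a vinyl group, with C1 as the vinyl carbon on nitrogen and C6 as the terminal methylene. The other is a small selenium compound in which Se8 bears a methyl group and a single bond to O3, and O3 bears the former H1. H1-O3 forms as the new bond, with H1 passing from C1 to O3. H1-C1 breaks, and C6-Se8 breaks. C1-C6 rises to a double bond. Between selenium and oxygen the drawing shows a double bond on the left and a single bond on the right.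

Reaction energies are differences between the separate, relaxed molecules of the two sides; one set of geometries, optimised at B3LYP-D3(BJ)/def2-SVP, serves both levels; the comparison is of electronic energies in the gas phase. This step's reaction energy is -11.8 kcal/mol at B3LYP/def2-SVP and -5.1 kcal/mol at B3LYP-D3(BJ)/def2-SVP: a shift of +6.7 kcal/mol. For this class (99 counted steps), shifts run from +6.4 kcal/mol to +11.7 kcal/mol in eight cases of ten, with a median of +8.2 kcal/mol; among those counted, this step lies inside that span. As to a further step of the class, the estimate of the reaction energy at B3LYP-D3(BJ)/def2-SVP is the value at B3LYP/def2-SVP plus 8.2 kcal/mol, allowing 3.5 kcal/mol (how far the span above reaches from its median); the margin is on the shift between the two levels alone, not on how accurate either level is. Applied to this step, the rule turns -11.8 kcal/mol into -3.6 kcal/mol (plus 8.2 kcal/mol), against -5.1 kcal/mol at B3LYP-D3(BJ)/def2-SVP, 1.5 kcal/mol away, inside the margin.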